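Structures first: `CS/[CH:2]=[CH:4]/[CH:8]=[CH2:7].C1COC(C[CH:9]=[O:3])O1>>CS[C@H:2]1[CH:4]=[CH:8][CH2:7][C@H:9](CC2OCCO2)[O:3]1`. The methylthio group sits on C2, at one end of the carbon chain C2, C4, C8, C7, and the other end, C7, is a bare methylene. In the other molecule C9 is the aldehyde carbon and O3 its oxygen. Next to C9 stands a methylene carrying a five-membered ring with two oxygens, and that ring stays untouched as drawn.

Two bonds form, C7-C9 and C2-O3. The product has a six-membered ring made of C2, C4, C8, C7, C9 and O3, and C2 ends up bearing both the sulfur and O3. C9-O3 drops to a single bond. C4-C2 and C7-C8 each drop to a single bond, and C8-C4 rises to a double bond.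

As drawn, from left to right, this step is a hetero-Diels-Alder reaction of a diene with a heterodienophile.

At the saddle point the reacting atoms form a ring of six atoms, and this saddle point is exo. It and the minima on both sides were optimised at B3LYP-D3(BJ)/def2-SVP, and each other level here is a single point on those geometries. Open questions: how high is the barrier at the geometry's own level, and how far does that number differ at each other level? What happens to the reaction energy across the same levels?

Unless the sentence names something else, read every energy as electronic energy at B3LYP-D3(BJ)/def2-SVP in the gas phase and every barrier as measured from the separated molecules.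

Start at home. The calculation finds a 12.9 kcal/mol barrier above the separated molecules, in electronic energy at B3LYP-D3(BJ)/def2-SVP in the gas phase. For the whole step there is a -31.4 kcal/mol reaction energy between the separate, relaxed molecules of the two sides, in electronic energy at B3LYP-D3(BJ)/def2-SVP in the gas phase.

Now a change of basis set alone. This level puts the saddle point at a 12.9 kcal/mol barrier above the separated molecules, in electronic energy at B3LYP-D3(BJ)/6-31G(d)//B3LYP-D3(BJ)/def2-SVP in the gas phase. The two sides of the step are separated by a -31.2 kcal/mol reaction energy between the separate, relaxed molecules of the two sides, in electronic energy at B3LYP-D3(BJ)/6-31G(d)//B3LYP-D3(BJ)/def2-SVP in the gas phase. Set against B3LYP-D3(BJ)/def2-SVP, B3LYP-D3(BJ)/6-31G(d)//B3LYP-D3(BJ)/def2-SVP moves the barrier, counted from the separated molecules, by 0.0 kcal/mol: the two values count as about the same; both barriers are in electronic energy in the gas phase.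

Next up, the step has a 22.5 kcal/mol barrier above the separated molecules, in electronic energy at B3LYP/def2-SVP//B3LYP-D3(BJ)/def2-SVP in the gas phase. Its overall balance is a -22.5 kcal/mol reaction energy between the separate, relaxed molecules of the two sides, in electronic energy at B3LYP/def2-SVP//B3LYP-D3(BJ)/def2-SVP in the gas phase. Set against B3LYP-D3(BJ)/def2-SVP, B3LYP/def2-SVP//B3LYP-D3(BJ)/def2-SVP raises the barrier, counted from the separated molecules, by 9.6 kcal/mol; both barriers are in electronic energy in the gas phase.

Its partner in the other basis set comes to a 22.4 kcal/mol barrier above the separated molecules, in electronic energy at B3LYP/6-31G(d)//B3LYP-D3(BJ)/def2-SVP in the gas phase. Across the whole step we get a -22.3 kcal/mol reaction energy between the separate, relaxed molecules of the two sides, in electronic energy at B3LYP/6-31G(d)//B3LYP-D3(BJ)/def2-SVP in the gas phase. Set against B3LYP-D3(BJ)/def2-SVP, B3LYP/6-31G(d)//B3LYP-D3(BJ)/def2-SVP raises the barrier, counted from the separated molecules, by 9.5 kcal/mol; both barriers are in electronic energy in the gas phase.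

Then a new functional and a new basis set at once. The computed saddle point stands at a 15.4 kcal/mol barrier above the separated molecules, in electronic energy at PBE0-D3(BJ)/def2-TZVP//B3LYP-D3(BJ)/def2-SVP in the gas phase. The overall figure is a -32.4 kcal/mol reaction energy between the separate, relaxed molecules of the two sides, in electronic energy at PBE0-D3(BJ)/def2-TZVP//B3LYP-D3(BJ)/def2-SVP in the gas phase. Set against B3LYP-D3(BJ)/def2-SVP, PBE0-D3(BJ)/def2-TZVP//B3LYP-D3(BJ)/def2-SVP raises the barrier, counted from the separated molecules, by 2.5 kcal/mol; both barriers are in electronic energy in the gas phase.

Last on my list, the step shows a 19.8 kcal/mol barrier above the separated molecules, in electronic energy at ωB97M-V/def2-TZVP//B3LYP-D3(BJ)/def2-SVP in the gas phase. Its counterpart for the whole step is a -31.4 kcal/mol reaction energy between the separate, relaxed molecules of the two sides, in electronic energy at ωB97M-V/def2-TZVP//B3LYP-D3(BJ)/def2-SVP in the gas phase. Set against B3LYP-D3(BJ)/def2-SVP, ωB97M-V/def2-TZVP//B3LYP-D3(BJ)/def2-SVP raises the barrier, counted from the separated molecules, by 6.9 kcal/mol; both barriers are in electronic energy in the gas phase.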